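Start with the rings. A furan sits in the middle, and each of its carbons next to the oxygen carries a benzene ring through a direct ring-to-ring bond. Opposite that bond, each benzene ring holds an amine nitrogen leading to an amidine carbon, and each amidine carbon carries a cyclohexane ring. Here it is, with labels on one end only: `c1(ccc(cc1)N/[C:5](=N/[H])[CH:7]1[CH2:4][CH2:6][CH2:2][CH2:3][CH2:1]1)-c1oc(-c2ccc(cc2)N/C(C2CCCCC2)=N/[H])cc1`

The labelled cyclohexane is the moving part, the ring C7-C1-C3-C2-C6-C4, closed by the bond from C4 back to C7. C5, the amidine carbon, hangs off C7. No bond forms or breaks: this is a cyclohexane ring leaving its chair. The other cyclohexane, the furan and the benzene rings stay outside the labelled set. The neural network potential OrbMol v2 produced both energies and geometries. The chair is the one in which C5 on C7 is equatorial.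

The forecaster treated the moving ring as a monosubstituted cyclohexane and let the parent ring's inversion set the energy scale. The far cyclohexane, the furan and the benzene rings were judged too distant to interact, spectators that merely made C5 a fairly bulky, conjugated group. Leaving the starting chair, the forecaster reasoned, meant passing through a half-chair-like region with four atoms nearly coplanar and several torsions eclipsed, and that torsional and angle strain was taken as most of the barrier. The flat amidine group was thought able to rotate about the C7-C5 bond and ease contacts with the hydrogens on C1 and C4, adding little, while the twist-boat offered C5 a roomy, roughly isoclinal seat. Hydrogen bonding was ruled out, as the nitrogen hydrogens could not reach anything useful on the ring. The partly eclipsed torsions left in the twist-boat were expected to hold it well above the chair, with the substituent changing that only a little. The forecaster committed to a barrier near the parent value and an endpoint a little short of the top of the range in mind.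

Now the calculation. The two minima are a chair and a twist-boat. The ring's puckering amplitude is 0.58 Å in the chair, 0.59 Å at the top of the barrier and 0.79 Å in the twist-boat. Numbers mean gas-phase electronic energy, measured from the first minimum. The path crosses an 11.1 kcal/mol barrier. One starting conformer stands behind the barrier. The guess for the barrier, 10.6 kcal/mol, was 0.5 kcal/mol too low. The step ends 5.6 kcal/mol above its start. The guess for the end minus the start, 5.8 kcal/mol, was 0.2 kcal/mol too high. The potential was trained to match ωB97M-V with def2-TZVPD. The twist-boat faces a barrier of 5.5 kcal/mol for the way back. The step ends short of the other chair, which was left out.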